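`CC(=O)OC[C:2]1=[CH:6][C@H:1](C)[S:7](=O)(=O)[CH2:8]1>>CC(=O)OC[C:2](/[CH:6]=[CH:1]/C)=[CH2:8].O=[S:7]=O`

`C[C@H:1]1[CH:6]=[C:2](c2ccccc2F)[CH2:8][S:7]1(=O)=O>>C/[CH:1]=[CH:6]/[C:2](c1ccccc1F)=[CH2:8].O=[S:7]=O`

One class holds both reactions shown: taken from left to right as drawn, either one is a cheletropic loss of sulfur dioxide from a 3-sulfolene to a diene.

One group separates the two reactions: the substituent on C2, an acetoxymethyl group in the acetoxymethyl member and a 2-fluorophenyl group in the 2-fluorophenyl member. The left-hand side of each reaction is one molecule, a five-membered ring of S7, C1, C6, C2 and C8, with two oxygens on S7 and a double bond between C6 and C2. The right-hand side of each is two molecules: sulfur dioxide, which holds S7, and an open chain running C1, C6, C2, C8. The changes are the same in both reactions. C1-S7 breaks and C8-S7 breaks, so the ring is gone on the right-hand side. C1-C6 rises to a double bond and C2-C8 rises to a double bond, while C6-C2 drops to a single bond. The stereocentre drawn at C1 is absent on the right-hand side, where C1-C6 is drawn trans, and C8 is a methylene end. In the acetoxymethyl member the group is joined to C2 through its methylene carbon; in the 2-fluorophenyl member it is joined through a ring carbon next to the one bearing fluorine. On both sides of each reaction the group stands on C2, an atom at which C2-C8 and C6-C2 meet. C2 has no bond to S7 on the left-hand side; it is next to C8 and separated from C1 by C6.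

Only the level changes; the reaction energies stay electronic and in the gas phase; the four numbers rest on the structures optimised at B3LYP-D3(BJ)/def2-SVP; either member's reaction energy is a difference between the separate, relaxed molecules of the two sides: right-hand side less left-hand side; reaction energies are ranked with their signs, the more negative being the lower, and not ranked at 1.0 kcal/mol or less apart.

For the reaction energy at B3LYP-D3(BJ)/def2-SVP the calculation returns 8.8 kcal/mol for the acetoxymethyl member and 10.3 kcal/mol for the 2-fluorophenyl member: the acetoxymethyl member is lower in reaction energy by 1.5 kcal/mol.

The acetoxymethyl member's reaction energy at B3LYP-D3(BJ)/def2-TZVP amounts to 13.1 kcal/mol, the 2-fluorophenyl member's to 14.0 kcal/mol, 0.9 kcal/mol from each other: no lower member is named.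

Run the 2-fluorophenyl member's reaction forwards and the acetoxymethyl member's backwards, on paper: the energy of that exchange is the 2-fluorophenyl member's reaction energy less the acetoxymethyl member's.

Putting B3LYP-D3(BJ)/def2-TZVP in place of B3LYP-D3(BJ)/def2-SVP shifts the acetoxymethyl member's reaction energy by +4.3 kcal/mol and the 2-fluorophenyl member's by +3.7 kcal/mol; the difference between the two changes by 0.6 kcal/mol, from +1.5 kcal/mol to +0.9 kcal/mol.

Within the class (397 counted pairs from 293 reactions), this change of level shifts a reaction energy by 4.3 kcal/mol and the difference within a pair by 0.5 kcal/mol, median sizes; in eight pairs out of ten the difference changes by at most 1.1 kcal/mol; for the 300 pairs that can be ranked at B3LYP-D3(BJ)/def2-SVP, the ranking at B3LYP-D3(BJ)/def2-TZVP is the same in 274, reversed in none and too close to call in 26; that count includes this pair.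

In the case of one more pair from this class, the difference at B3LYP-D3(BJ)/def2-SVP serves as the estimate at B3LYP-D3(BJ)/def2-TZVP, to within 1.1 kcal/mol eight times out of ten; the lower member stays the lower in 274 of 300 pairs that can be ranked; one reaction energy alone shifts by 4.3 kcal/mol in the median, at least double the 0.5 kcal/mol of a difference; what is measured is the change of level, not the error of either level.

The rule, applied to this pair, misses by 0.6 kcal/mol, within the 1.1 kcal/mol allowed; and a ranking is possible at B3LYP-D3(BJ)/def2-SVP (the acetoxymethyl member lower) but not at B3LYP-D3(BJ)/def2-TZVP.

How often such an estimate holds was counted on some computed cases of the class; for further cases it may hold less often.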